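A: Start from the drawings: `N#CC/[CH:1]=[CH:7]/[CH2:5][B:8](Cl)Cl>>N#CC[C@H:1]([CH:7]=[CH2:5])[B:8](Cl)Cl` for the cyanomethyl member and `F/[CH:1]=[CH:7]/[CH2:5][B:8](Cl)Cl>>F[C@H:1]([CH:7]=[CH2:5])[B:8](Cl)Cl` for the fluoro member. C5 carries boron with its two chlorines, and C7 links C5 to C1. C1 bears the cyanomethyl group in one member and a fluorine atom in the other. Nothing else differs.

B: Where does that group stand relative to the reacting atoms?

A: On an atom that gains a bond. B8-C5 breaks and B8-C1 forms, while C5-C7 rises to a double bond and C7-C1 drops to a single bond. Fluorine sits directly on C1. The cyanomethyl group joins C1 through its methylene carbon, and the cyano group stands on that methylene carbon.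

B: What should the change do, judged from the structures alone?

A: The forecaster reasoned that fluorine would sit uneasily on a doubly bonded carbon and more comfortably on a saturated one. The forecaster argued that the fluoro product should then be favoured and that the transition state should inherit part of that gain. Its lone pairs should also stabilise the bridged geometry as boron reaches C1. The forecaster concluded that the fluoro member would have the lower barrier, and it guessed the gap by which that member would lie below the other. For the energies, the level is ωB97M-V/def2-TZVP//B3LYP-D3(BJ)/def2-SVP in the gas phase, the energies are given in electronic energy and a barrier is counted from the reactant at its lowest located minimum, unless something else is named. The blind forecast that the fluoro member would have the lower barrier does not hold: the barrier in electronic energy above the reactant at its lowest located minimum at ωB97M-V/def2-TZVP//B3LYP-D3(BJ)/def2-SVP in the gas phase for the cyanomethyl member, 22.5 kcal/mol, is lower than that for the fluoro member, 26.8 kcal/mol. On the size of the gap, the blind forecast of 3.0 kcal/mol for the gap by which the fluoro member would lie below the other, both barriers taken in electronic energy above the reactant at its lowest located minimum at ωB97M-V/def2-TZVP//B3LYP-D3(BJ)/def2-SVP in the gas phase, came out 7.3 kcal/mol too large.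

B: How do the two barriers stand, then?

A: The barrier in electronic energy above the reactant at its lowest located minimum at ωB97M-V/def2-TZVP//B3LYP-D3(BJ)/def2-SVP in the gas phase of the fluoro member lies 4.3 kcal/mol above that of the cyanomethyl member.

B: The group stands on C1. What does the forming bond look like at each transition state?

A: B8-C1 at the transition state of the fluoro member, 1.75 Å, is shorter than that bond at the transition state of the cyanomethyl member, 1.79 Å.

B: And the breaking bond?

A: B8-C5 at the transition state of the fluoro member, 1.87 Å, is longer than that bond at the transition state of the cyanomethyl member, 1.80 Å.

B: How do the two bonds compare inside each member?

A: B8-C1 at the transition state of the cyanomethyl member, 1.79 Å, and B8-C5, 1.80 Å, are about the same, while B8-C5 at the transition state of the fluoro member, 1.87 Å, is longer than B8-C1, 1.75 Å.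

B: That is geometry. What of the bonding?

A: Here the bond orders are of Wiberg's kind, in the IAO basis, at B3LYP-D3(BJ)/def2-SVP. On average the two forming and breaking bonds stand at 51% of their change in bond order at the transition state of the cyanomethyl member, and B8-C1 is further along than B8-C5 at the transition state of the cyanomethyl member. On average the two forming and breaking bonds stand at 56% of their change in bond order at the transition state of the fluoro member, and at the transition state of the fluoro member, B8-C5 is less advanced than B8-C1.

B: How evenly do the bonds change, and where on the path does the saddle point stand?

A: The synchronicity at the transition state of the cyanomethyl member, 0.79, and that at the transition state of the fluoro member, 0.81, are about the same, and the transition state is central in both members.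

B: Where does the step end?

A: The reaction energy in electronic energy between the reactant and the product, each at its lowest located minimum at ωB97M-V/def2-TZVP//B3LYP-D3(BJ)/def2-SVP in the gas phase for the fluoro member, 3.7 kcal/mol, is higher than that for the cyanomethyl member, 2.2 kcal/mol. At this level, the blind forecast that the fluoro product would be favoured does not hold.

B: And the barriers at the level of the geometry?

A: The barrier in electronic energy above the reactant at its lowest located minimum at B3LYP-D3(BJ)/def2-SVP in the gas phase for the fluoro member, 29.5 kcal/mol, is higher than that for the cyanomethyl member, 24.7 kcal/mol.

B: Does the B8-C5 distance at the transition state go along with the barrier here?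

A: In this pair the lower barrier in electronic energy above the reactant at its lowest located minimum at ωB97M-V/def2-TZVP//B3LYP-D3(BJ)/def2-SVP in the gas phase goes with the shorter B8-C5 distance at the transition state.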